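`O=[C:6]=[CH:3]F.CCO[CH:8]=[CH2:4]`

Two bonds have to be made here, C3-C8 and C6-C4, and none has to break outright: C3-C6 drops to a single bond, and C4-C8 drops to a single bond. C6 pairs with C4, and C3 pairs with C8. Written out with labels, the fluoro reaction is `O=[C:6]=[CH:3]F.CCO[CH:8]=[CH2:4]>>CCO[C@H:8]1[C@H:3](F)[C:6](=O)[CH2:4]1` and the hydrogen reaction is `O=[C:6]=[CH2:3].CCO[CH:8]=[CH2:4]>>CCO[C@@H:8]1[CH2:3][C:6](=O)[CH2:4]1`. Both start from the same ethyl vinyl ether, `[CH2:4]=[CH:8]OCC`, where the ethoxy group sits on C8 and C4 is the methylene end. Both end in a four-membered ring ketone.

The one change is in the other partner: `O=[C:6]=[CH:3]F` carries a fluorine where `[CH2:3]=[C:6]=O` carries a hydrogen. That group stands on C3, directly on an atom that takes on a new bond, and one atom away from C6, the carbonyl carbon at the other new bond.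

Before making either compound, I have a few plain questions. How high is the barrier with each group? What happens at the new bond on the changed carbon? What happens at the new bond one atom away? Where does each reaction end up?

What follows is electronic energy at ωB97M-V/def2-TZVP on geometries from B3LYP-D3(BJ)/def2-SVP in the gas phase wherever nothing else is named, with each barrier counted from the separated molecules. In the calculation, from the hydrogen member to the fluoro member the barrier in electronic energy above the separated molecules at ωB97M-V/def2-TZVP//B3LYP-D3(BJ)/def2-SVP in the gas phase goes down by 15.0 kcal/mol, from 22.4 kcal/mol to 7.4 kcal/mol.

Now the two transition states, one bond at a time. Start at the changed carbon: how far apart are C3 and C8 at the top of the barrier? In the optimised structures, C3-C8 at the transition state of the fluoro member, 2.72 Å, is longer than that bond at the transition state of the hydrogen member, 2.63 Å. And what about the pair one atom along, the carbonyl carbon and the methylene end? Here C6-C4 at the transition state of the fluoro member, 1.94 Å, is longer than that bond at the transition state of the hydrogen member, 1.71 Å.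

A distance is one measure, and bond order is another. The bond orders are of Wiberg's kind, in the IAO basis, at B3LYP-D3(BJ)/def2-SVP. Which new bond has come further in each member? Computed, at the transition state of the fluoro member, C3-C8 is less advanced than C6-C4, and at the transition state of the hydrogen member, C3-C8 is less advanced than C6-C4. How far have the two come on average? For this pair, the mean share of their change in bond order that the two forming bonds have made at the transition state of the hydrogen member, 46%, is larger than that at the transition state of the fluoro member, 28%. Where on the path does each structure stand? The transition state of the fluoro member is early, while the transition state of the hydrogen member is central. How evenly do the two new bonds move? On that count, the synchronicity at the transition state of the hydrogen member, 0.51, is larger than that at the transition state of the fluoro member, 0.41.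

Then the finished ring. For the whole step, the reaction energy in electronic energy between the separate, relaxed molecules of the two sides at ωB97M-V/def2-TZVP//B3LYP-D3(BJ)/def2-SVP in the gas phase for the fluoro member, -39.6 kcal/mol, is lower than that for the hydrogen member, -23.2 kcal/mol. Back at the barriers, the barrier in electronic energy above the separated molecules at B3LYP-D3(BJ)/def2-SVP in the gas phase for the fluoro member, 2.5 kcal/mol, is lower than that for the hydrogen member, 16.9 kcal/mol.

Does the barrier go along with how much of the bond change has been made at the transition state?

In this pair the lower barrier in electronic energy above the separated molecules at ωB97M-V/def2-TZVP//B3LYP-D3(BJ)/def2-SVP in the gas phase goes with the smaller mean share of their change in bond order that the two forming bonds have made at the transition state.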